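At the reactant end of the path stands `CCC[B:5](CCC)[CH2:7][C:8](C)=[O:6]`. Boron B5 there carries two propyl groups and the methylene carbon C7. C7 is bonded to the carbonyl carbon C8, and C8 bears a methyl group and, by a double bond, the oxygen O6. The boron and the oxygen are linked through the chain B5, C7, C8, O6. The product end of the path is `CCC[B:5](CCC)[O:6][C:8](C)=[CH2:7]`. Here B5 still carries both propyl groups, and its third bond runs to O6. O6 is singly bonded to C8, and C8 keeps its methyl group and carries a double bond to C7, a terminal methylene carbon bonded to C8 alone.

As drawn, from left to right, this step is a 1,3-shift of boron from carbon to oxygen in an alpha-boryl ketone.

Comparing the two drawings gives the bonds that must change. One bond forms, B5-O6, and one bond breaks, B5-C7. In the same step C7-C8 rises to a double bond and C8-O6 drops to a single bond. The propyl groups and the methyl group stand outside these changes, and B5 has three bonds on either side of the step. What the drawings leave open is where the transition state lies, how high it stands and how far the bond changes have come there.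

The level is B3LYP-D3(BJ)/def2-SVP in the gas phase and the energies are given in electronic energy, unless something else is named; a barrier is counted from the minimum at the reactant end of the path. By bond order is meant the Wiberg bond order in the IAO basis.

Where does the transition state lie? The transition state lies at 44% of the stretch of the path in which the bonds change. The bonds to look at there are the two at boron, B5-O6 and B5-C7. At 44% of the stretch of the path in which the bonds change the electronic energy at B3LYP-D3(BJ)/def2-SVP in the gas phase is 8.5 kcal/mol above the minimum at the reactant end of the path, with B5-O6 at 1.57 Å (bond order 0.72), B5-C7 at 1.88 Å (0.56).

How high is the barrier of the step? The step has a barrier of 8.5 kcal/mol in electronic energy above the minimum at the reactant end of the path at B3LYP-D3(BJ)/def2-SVP in the gas phase. Beside it stands a barrier of 7.1 kcal/mol in electronic energy above the minimum at the reactant end of the path at ωB97M-V/def2-TZVP//B3LYP-D3(BJ)/def2-SVP in the gas phase.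

How far have the bond changes come at the transition state? Judged by how far the bond changes have come at the transition state, 50% on average (under 40% early, over 60% late), the transition state is central; the per cent of the stretch says where it lies on the way, which is another measure. The path has a single stage.

The atoms to look at now are B5, O6 and C7. At 98% of the stretch of the path in which the bonds change the electronic energy at B3LYP-D3(BJ)/def2-SVP in the gas phase is 12.2 kcal/mol below the minimum at the reactant end of the path, with B5-O6 at 1.39 Å (bond order 1.10), B5-C7 at 2.88 Å (0.03). At 98% of that stretch the path is not yet at its end: the energy there lies 6.6 kcal/mol above the minimum at the product end of the path. For the step as a whole, the calculation gives a reaction energy of -18.8 kcal/mol in electronic energy between the minima at the two ends of the path at B3LYP-D3(BJ)/def2-SVP in the gas phase.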